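Student: What has to happen at the atoms for `CC(C)Oc1ccc(/[C:9](=[N:1]\C)[N:5]=[N+:8]=[N-:6])cc1>>CC(C)Oc1ccc(-[c:9]2[n:1](C)[n:6][n:8][n:5]2)cc1` to take place?

Tutor: Start with the bonds that have to be made and broken. N1-N6 forms, and it is the one new link in the whole step. Now look for a bond that breaks: you find none. Every pair of atoms joined in the reactant stays joined in the product.

Read the reactant along its chain. C9 carries the aryl ring, stands in a double bond to N1 and holds N5 by a single bond. N1 carries the methyl group. From N5 the azide chain runs on through N8 to N6, with N8 drawn with a positive formal charge and N6 with a negative one. The drawing of N1-C9 puts the methyl group on the side of the aryl ring and across from N5.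

Now take the new link. N1 and N6 are the two ends of a chain of five atoms: N1, C9, N5, N8, N6. Joining those ends closes a ring of five atoms, one carbon and four nitrogens, and the product is a tetrazole with the methyl group on N1 and the aryl ring on C9. In a Kekulé drawing of that ring, N1-C9 and N5-N8 drop to single bonds and C9-N5 rises to a double bond. N8-N6 stays in the ring as a link between two nitrogens. The formal charges on N8 and N6 are gone in the product as drawn. The aryl ring, with its isopropoxy group para to C9, is drawn alike on both sides.

All of these changes belong to one step, with one barrier between reactant and product. How high is that barrier?

Each number in a solvent rests on single points at the gas-phase geometries, in electronic energy at B3LYP-D3(BJ)/def2-SVP, and is set against the gas phase; the barrier is counted from the minimum at the reactant end of the path; up to 0.5 kcal/mol counts as about the same.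

For this ring closure the calculation gives a barrier of 12.8 kcal/mol in the gas phase.

In acetonitrile the conductor-like model lowers the barrier by 0.6 kcal/mol and SMD lowers it by 1.2 kcal/mol.

In toluene the conductor-like model lowers the barrier by 0.3 kcal/mol and SMD lowers it by 0.9 kcal/mol: the first counts as about the same as in the gas phase.

In the conductor-like model the barrier comes out about the same in acetonitrile and in toluene: 0.3 kcal/mol apart.

Charges are IAO charges.

The labelled atoms are C9, the carbon bearing the aryl ring, N1, the nitrogen bearing the methyl group, and N5, N8 and N6 of the azide chain; the bonds that change at them are N1-N6, C9-N5, N1-C9, N5-N8 and N8-N6.

At the transition state the labelled atoms bear 0.23 e less charge, signs aside, than at the reactant end of the path.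

Take 100 steps computed alike whose labelled atoms bear over 0.10 e less charge, signs aside, at the transition state: acetonitrile in the conductor-like model lowers the barrier in 31 of them, leaves it about the same in 36 and raises it in 33; this step is among the 31 with the lower barrier; in SMD acetonitrile lowers this step's barrier.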